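What bonds change in `C[C:7]#[N+:3][N-:6][C:4]1=[C:8]([CH3:5])CCCC1>>C/[CH:7]=[N:3]/[N:6]=[C:4]1/CCCC[C:8]1=[CH2:5]`, and what barrier does the step have? H5-C7 has to be made and H5-C5 has to be broken. The step drawn here, read from left to right, is a [1,6] shift of hydrogen from a methyl group, cis to the dipole on the far carbon of the vinyl group, to the nitrile carbon of an N-vinyl nitrile imine, giving an azine. This shift is one of two rival steps of this nitrile imine, and this calculation does not show it to beat the other, ring closure to a 4H-pyrazole.

The reactant is a nitrile imine. C7 bears a methyl group and is triple-bonded to N3, which carries a formal positive charge, and N3 is joined to N6, which carries a formal negative charge. N6 is bonded to C4, a member of a six-membered carbocycle, and C4 is double-bonded to the neighbouring ring atom C8. C8 bears the methyl group of C5, and H5 is one of the three hydrogens on C5. H5 passes from C5 to C7. In the product, C7 bears its methyl group, the former H5 and N3, and N3-C7 is a double bond. C4-N6 rises to a double bond, C8-C4 drops to a single bond, and C5-C8 rises to a double bond. Both nitrogens are uncharged as drawn in the product. There, C7, N3, N6 and C4 make up the azine chain, and C5 is a methylene end on C8.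

No structure was relaxed in a solvent model: each such model acts on the gas-phase geometries as they are; each barrier stands above the reactant at its lowest located minimum; barriers are told in electronic energy, at B3LYP-D3(BJ)/def2-SVP. This step's barrier is 25.0 kcal/mol in the gas phase and 24.3 kcal/mol in a conductor-like polarizable continuum model of acetonitrile, and the shift is -0.7 kcal/mol. In the class as counted, 99 steps, eight of ten shifts lie from -1.1 kcal/mol to -0.3 kcal/mol, around a median of -0.7 kcal/mol; this step belongs to those counted and lies within that span. When a further step of the class is taken up, the barrier in the gas phase less 0.7 kcal/mol serves as the estimate of the one in the conductor-like model of acetonitrile; the margin on that is 0.4 kcal/mol (so far does the span reach from its median); the margin takes up the spread of the shift: how near a continuum model comes to a real solvent is another matter; with 0.4 kcal/mol of margin on 0.7 kcal/mol, eight cases of ten share the sign of the shift, while its size runs from -1.1 kcal/mol to -0.3 kcal/mol: which way is settled, how far is not. For the step at hand, 25.0 kcal/mol less 0.7 kcal/mol gives 24.3 kcal/mol, the very value computed in the conductor-like model of acetonitrile, to the tenth; with nothing taken off the gap would be 0.7 kcal/mol.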